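The groups around the reacting atoms can be read off the drawn reaction: `[C@H](O[C@@H]1O[C@H]([C@@H](O)[C@H](O)[C@@H]1O)CO[C@@H]1O[C@H]([C@@H](O)[C@H](O)[C@@H]1O)CO)([C:2]#[CH:1])c1ccccc1.COc1ccc(cc1)[N:4]=[N+:9]=[N-:5]>>[C@H]1(O[C@@H]([c:2]2[cH:1][n:5][n:9][n:4]2-c2ccc(cc2)OC)c2ccccc2)[C@H]([C@@H](O)[C@H](O)[C@H](CO[C@H]2[C@H]([C@H]([C@H](O)[C@H](CO)O2)O)O)O1)O`. In the substrate, C1 is the terminal alkyne carbon and bears a hydrogen. Its neighbour C2 is bonded to a benzylic carbon, which carries a phenyl ring and an oxygen that links it to two sugar rings. In the anisyl azide, N4 is bonded to the anisyl ring, whose methoxy group stands para to the azide. N9 is the central nitrogen and N5 the terminal one. As drawn, the step is a cycloaddition of an azide to a terminal alkyne that gives the 1,5-triazole. The bonds C1-N5 and C2-N4 form, and in the product N4 and C2 are neighbours in the new ring, so the anisyl ring and the benzylic carbon stand on adjacent ring atoms.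

The forecaster was shown the structures, the bonds that change, the method and the questions, but no number. The forecaster judged the alkyne to be unactivated. It expected the propargylic oxygen and the anisyl group to give only a small benefit. The forecaster reasoned that the cost of bending the azide and the alkyne would make up the bulk of the barrier. It expected some further height from sugar hydroxyl contacts partly lost at the transition state. The aryl group close to the benzylic substituent should add a little more. The forecaster reasoned that pressure at the substituted carbon C2 would keep C2-N4 long. The forecaster argued that the terminal carbon C1 could approach N5 more closely, so C1-N5 should be the shorter forming bond.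

Behind coordinates and energies stands a neural network potential, OrbMol v2. The potential imitates ωB97M-V with def2-TZVPD. A small network taught on related steps at the potential's target DFT level corrected both geometries and energies. The zero is the two partners' complex, in gas-phase electronic energy. How far apart are the reacting atoms at the transition state? The forming bonds come out with lengths of 2.11 Å for C1-N5 and 2.17 Å for C2-N4 at the saddle. For the terminal carbon, the forecast of 2.08 Å for C1-N5 came out 0.03 Å too short. The guess of 2.28 Å for C2-N4 lay 0.11 Å too long. GFN2-xTB yielded charges and Wiberg bond orders. The new contacts carry a C1-N5 bond order of 0.28 in the transition structure and a C2-N4 bond order of 0.22. The alkyne carbons and the azide nitrogens N9 and N5 show a C1-C2 bond order of 2.59 and an N9-N5 bond order of 2.07.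

How high is the step? The calculation arrives at a 23.4 kcal/mol barrier. As for the height, the blind forecast of 25.0 kcal/mol for the barrier turned out 1.6 kcal/mol too high. Where does the step finish? The triazole ring carries C1-N5 at 1.36 Å at the product end and C2-N4 at 1.35 Å at the end of the path. The energy balance of the step is a -68.5 kcal/mol reaction energy between the path's two minima. The barrier is counted from one arrangement and conformer of the partners, and a lower one is not ruled out. The drawing leaves out a hydrogen bond from a hydroxyl hydrogen of the substrate to N4, present at the start.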